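A: The bonds at stake carry their labels in `CO[C:3]1=[CH:9][C:8](=O)[C@H:6]1C(F)F>>CO/[C:3]([CH:9]=[C:8]=O)=[CH:6]/C(F)F`. C8-C6 breaks. C8-C9 rises to a double bond, C3-C6 rises to a double bond, and C9-C3 drops to a single bond.

B: And the groups around those atoms?

A: The methoxy group stands on C3 and the difluoromethyl group on C6, on both sides of the arrow. C8 carries the carbonyl oxygen in both drawings, and C9 keeps its one hydrogen. The reactant as drawn has a ring of four atoms, and the product as drawn has none.

A: The step drawn here, read from left to right, is an electrocyclic ring opening of a cyclobutenone to a vinylketene.

B: Then the questions are plain. How high is the barrier of this saddle point? And what happens to that number when the kind of energy or the level of theory is changed?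

A: We need a convention for a start. The level is ωB97M-V/def2-TZVP//B3LYP-D3(BJ)/def2-SVP in the gas phase and the energies are given in electronic energy, unless something else is named; a barrier is counted from the reactant at its lowest located minimum. On that footing the calculation gives a barrier of 25.5 kcal/mol in electronic energy above the reactant at its lowest located minimum at ωB97M-V/def2-TZVP//B3LYP-D3(BJ)/def2-SVP in the gas phase.

B: That is the bare electronic energy. What does the zero-point energy make of it?

A: The computed value is a barrier of 23.9 kcal/mol in electronic energy with zero-point energy above the reactant at its lowest located minimum at ωB97M-V/def2-TZVP//B3LYP-D3(BJ)/def2-SVP in the gas phase. Beside that barrier, going from electronic energy to electronic energy with zero-point energy at B3LYP-D3(BJ)/def2-SVP in the gas phase lowers the barrier, counted from the reactant at its lowest located minimum, by 1.6 kcal/mol.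

B: And enthalpy?

A: Enthalpy brings a barrier of 23.9 kcal/mol in enthalpy above the reactant at its lowest located minimum at ωB97M-V/def2-TZVP//B3LYP-D3(BJ)/def2-SVP in the gas phase. Likewise, going from electronic energy to enthalpy at B3LYP-D3(BJ)/def2-SVP in the gas phase lowers the barrier, counted from the reactant at its lowest located minimum, by 1.6 kcal/mol.

B: Define the free energy of activation before you quote it.

A: It is the quantity that enters the rate constant of a step through its saddle point. The calculation arrives at a barrier of 24.0 kcal/mol in free energy (harmonic, 1 atm) above the reactant at its lowest located minimum at ωB97M-V/def2-TZVP//B3LYP-D3(BJ)/def2-SVP in the gas phase. Here too, going from electronic energy to free energy (harmonic, 1 atm) at B3LYP-D3(BJ)/def2-SVP in the gas phase lowers the barrier, counted from the reactant at its lowest located minimum, by 1.5 kcal/mol.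

B: Does the treatment of the low modes touch it?

A: The alternative treatment yields a barrier of 24.0 kcal/mol in free energy (low modes after Grimme, 1 atm) above the reactant at its lowest located minimum at ωB97M-V/def2-TZVP//B3LYP-D3(BJ)/def2-SVP in the gas phase.

B: And the standard state?

A: With harmonic modes the figure is a barrier of 24.0 kcal/mol in free energy (harmonic, 1 M) above the reactant at its lowest located minimum at ωB97M-V/def2-TZVP//B3LYP-D3(BJ)/def2-SVP in the gas phase. With the Grimme treatment it is a barrier of 24.0 kcal/mol in free energy (low modes after Grimme, 1 M) above the reactant at its lowest located minimum at ωB97M-V/def2-TZVP//B3LYP-D3(BJ)/def2-SVP in the gas phase.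

B: Now keep the geometries and change the level of theory. What does each one say?

A: Keeping the structures of the saddle point and of the minima on both sides as B3LYP-D3(BJ)/def2-SVP gave them, the barrier in electronic energy above the reactant at its lowest located minimum in the gas phase is 23.1 kcal/mol at B3LYP-D3(BJ)/def2-SVP, 20.9 kcal/mol at B3LYP-D3(BJ)/def2-TZVP, 27.1 kcal/mol at M06-2X/6-31G(d), 24.5 kcal/mol at PBE0-D3(BJ)/def2-TZVP and 25.5 kcal/mol at ωB97M-V/def2-TZVP.

B: And each against the level that produced the geometries?

A: Going from B3LYP-D3(BJ)/def2-SVP to B3LYP-D3(BJ)/def2-TZVP//B3LYP-D3(BJ)/def2-SVP, in electronic energy in the gas phase, lowers the barrier, counted from the reactant at its lowest located minimum, by 2.2 kcal/mol. Then, going from B3LYP-D3(BJ)/def2-SVP to M06-2X/6-31G(d)//B3LYP-D3(BJ)/def2-SVP, in electronic energy in the gas phase, raises the barrier, counted from the reactant at its lowest located minimum, by 4.0 kcal/mol. Finally, going from B3LYP-D3(BJ)/def2-SVP to PBE0-D3(BJ)/def2-TZVP//B3LYP-D3(BJ)/def2-SVP, in electronic energy in the gas phase, raises the barrier, counted from the reactant at its lowest located minimum, by 1.4 kcal/mol.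

B: Where does the step lead?

A: The step has a reaction energy in electronic energy between the minima at the two ends of the path at ωB97M-V/def2-TZVP//B3LYP-D3(BJ)/def2-SVP in the gas phase that comes to 0.8 kcal/mol. The same step shows a reaction energy in electronic energy between the minima at the two ends of the path at B3LYP-D3(BJ)/def2-SVP in the gas phase that comes to 0.6 kcal/mol.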